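We start at the reactant end, with the two partners lying side by side and every bond still as drawn. One partner is `CC[C:7](C)=[N+:5]=[N-:3]`: C7 carries an ethyl group and a methyl group and is doubly bonded to N5, which bears the formal positive charge, and N5 in turn is doubly bonded to the terminal N3, which bears the formal negative charge. The other partner is `N#CC[CH:2]=[CH2:4]`: a terminal alkene, C4 being the methylene end and C2 the inner carbon, which holds the methylene group that leads on to the cyano group. The product we write next to them is `CC[C@@:7]1(C)[N:5]=[N:3][CH2:4][C@@H:2]1CC#N`, a five-membered ring.

Let us read off what has to happen. C7-C2 forms and N3-C4 forms, and these two new bonds close the ring. C7-N5 drops to a single bond, and C2-C4 drops to a single bond as well. The double bond between the two nitrogens stays in the drawing, now inside the ring, and the cyano group takes no part.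

That leaves us with three questions for the board. Do the two new bonds change together or one after the other? Where along the path does the transition state lie? And how high is the climb to it?

We need two conventions to go on. For the energies: unless something else is named, an energy here is an electronic energy at B3LYP-D3(BJ)/def2-SVP in the gas phase, and a barrier is counted from the complex of the two partners. For the bonds: the bond orders are of Wiberg's kind, in the IAO basis and the charges are IAO charges.

Now we walk along the path and keep our eyes on the two gaps, carbon to carbon and nitrogen to carbon. In the calculation, at 3% of the stretch of the path in which the bonds change the electronic energy at B3LYP-D3(BJ)/def2-SVP in the gas phase is 6.8 kcal/mol above the complex of the two partners, with C7-C2 at 2.77 Å (bond order 0.05), N3-C4 at 2.67 Å (0.06).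

What we look at next are the same two contacts near the top of the profile, side by side, length against length and bond order against bond order. There, at 49% of that stretch the energy is 16.0 kcal/mol, with C7-C2 at 2.25 Å (bond order 0.39), N3-C4 at 2.18 Å (0.38).

Where is the top itself? The computed profile says that the transition state lies at 45% of the stretch of the path in which the bonds change. At that place we ask which of the two new bonds has come further, and the bond orders tell us that C7-C2 and N3-C4 are about equally far along at the transition state.

Now the height. The saddle point stands for a barrier in electronic energy above the complex of the two partners at B3LYP-D3(BJ)/def2-SVP in the gas phase that comes to 16.2 kcal/mol. A single-point energy on the same geometries yields a barrier in electronic energy above the complex of the two partners at ωB97M-V/def2-TZVP//B3LYP-D3(BJ)/def2-SVP in the gas phase that comes to 17.4 kcal/mol.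

The question of order remains, taken over the whole walk from the partners to the ring: along the path C7-C2 and N3-C4 change together.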